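Let us start with what the forecaster could see: the two structures, the bonds that change, the level, the medium and the question asked. What it could not see was any number of the calculation: no energy, no distance, no bond order. We begin where it began, from the drawing. Let us put the step on the board: `C1CCN([C:9](=[CH2:1])/[CH:10]=[CH:6]\[CH:11]=[CH:4]/[CH3:3])C1>>C1CCN(/[C:9]([CH3:1])=[CH:10]/[CH:6]=[CH:11]\[CH:4]=[CH2:3])C1`.

Read it from left to right. A pyrrolidine ring hangs by its nitrogen from C9. C9 carries the methylene end C1, and from C9 the chain runs through C10, C6, C11 and C4 to the methyl carbon C3, which holds H3. On the right the former H3 sits on C1, so C1 is now the methyl carbon and C3 is a methylene end. The H3-C3 bond breaks and the H3-C1 bond forms. Along the chain, C9-C1 drops to a single bond, and so do C6-C10 and C4-C11. C10-C9 rises to a double bond, and so do C11-C6 and C3-C4. The step drawn here, read from left to right, is a [1,7]-sigmatropic hydrogen shift.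

The forecaster reasoned that the lone pair on the nitrogen would push electron density into the chain and soften the migration. It expected a barrier below that of a bare hydrocarbon triene. The forecaster thought that the ring-like transition state would still cost some loss of conjugation. The forecaster judged the two sides to be nearly matched. It expected the more substituted enamine double bond on the right to make the step mildly downhill. From that the forecaster concluded that the transition state should be central, with H3 roughly midway between C1 and C3. It expected H3-C1 to trail a little, which would leave H3-C3 slightly the shorter of the two. It guessed one value for the barrier and one length for each partial bond.

Now we turn to the calculation and walk along the path. The saddle point has a single imaginary frequency of 1549i cm-1, and the path has a single stage. Take the hydrogen on its way off C3, where we begin from an H3-C3 distance of 1.11 Å at the reactant end of the path. At the saddle point we have an H3-C3 distance of 1.37 Å at the transition state. The forecast of 1.43 Å for H3-C3 came out 0.06 Å too long, which counts as a hit. Over at the receiving carbon, the path finishes with an H3-C1 distance of 1.10 Å at the product end of the path, and the saddle point has an H3-C1 distance of 1.40 Å at the transition state. The forecast of 1.48 Å for H3-C1 came out 0.08 Å too long, which counts as a hit.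

Next we ask how far each bond has come. For that, the charges are IAO charges and the bond orders are of Wiberg's kind, in the IAO basis, at B3LYP-D3(BJ)/def2-SVP. The saddle point carries an H3-C3 bond order of 0.47 at the transition state beside an H3-C1 bond order of 0.44. In terms of progress, H3-C3 has covered 50% of the way to its product bond order, and H3-C1 has covered 47% of the way to its product bond order. The two forming and breaking bonds have made 49% of their change in bond order on average, and the calculation assigns a synchronicity of 0.96 at the transition state. The blind forecast that the transition state would be central holds: the transition state is central. H3-C3 and H3-C1 are about equally far along at the transition state, and in the distances H3-C1 at the transition state, 1.40 Å, and H3-C3, 1.37 Å, are about the same. Looking at the motion itself, H3-C1 makes up 52% of the stretching of the two forming and breaking bonds in the imaginary mode, and H3-C3 makes up 48% of the stretching of the two forming and breaking bonds in the imaginary mode.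

Back to the chain on the board. The three bonds drawn double on the left show a C9-C1 bond order of 1.30 at the transition state, a C6-C10 bond order of 1.50 and a C4-C11 bond order of 1.48. The three drawn double on the right show a C10-C9 bond order of 1.28, a C11-C6 bond order of 1.36 and a C3-C4 bond order of 1.34.

The energy is what remains on our list. Unless something else is named, an energy here is an electronic energy with zero-point energy at ωB97M-V/def2-TZVP on geometries from B3LYP-D3(BJ)/def2-SVP in the gas phase, and a barrier is counted from the reactant at its lowest located minimum. Between the two sides of the step the calculation gives a reaction energy of -3.1 kcal/mol in electronic energy with zero-point energy between the separate, relaxed molecules of the two sides at ωB97M-V/def2-TZVP//B3LYP-D3(BJ)/def2-SVP in the gas phase. The climb to the saddle point comes out as a barrier of 23.1 kcal/mol in electronic energy with zero-point energy above the reactant at its lowest located minimum at ωB97M-V/def2-TZVP//B3LYP-D3(BJ)/def2-SVP in the gas phase. The blind forecast of 21.0 kcal/mol for the barrier in electronic energy with zero-point energy above the reactant at its lowest located minimum at ωB97M-V/def2-TZVP//B3LYP-D3(BJ)/def2-SVP in the gas phase came out 2.1 kcal/mol too low.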